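`FC(F)(F)O[C@H:9]1[CH2:4][C:8](c2ccccc2)=[N:7]1>>FC(F)(F)O/[CH:9]=[N:7]/[C:8](c1ccccc1)=[CH2:4]`

`c1ccc([C:8]2=[N:7][C@@H:9](c3ccccn3)[CH2:4]2)cc1>>c1ccc([C:8](/[N:7]=[CH:9]/c2ccccn2)=[CH2:4])cc1`

Each of the two reactions drawn here, read from left to right, is a four-electron ring opening of a 1-azetine.

The single change between the two structures is the group on C9: the trifluoromethoxy member carries a trifluoromethoxy group there, joined to C9 through its oxygen, and the 2-pyridyl member carries a 2-pyridyl ring, joined to C9 through the ring carbon next to the pyridine nitrogen. The rest of the skeleton is common to them. Each reactant is built on a four-membered ring of three carbons and one nitrogen, with one carbon-nitrogen double bond inside the ring. Going round that ring, C9 bears its group and one hydrogen and is bonded to N7 and to the methylene carbon C4; C4 is bonded to C8; C8 carries a phenyl group and is double-bonded to N7. The bond changes are the same in both members. C4-C9 breaks, and no new bond joins two atoms that were apart. C4-C8 rises to a double bond, N7-C9 rises to a double bond, and C8-N7 drops to a single bond. The varied group stands directly on a reacting atom, C9, one end of the breaking bond. The ring is open in each product: the methylene end C4 is double-bonded to C8, C8 bears the phenyl group and is single-bonded to N7, and N7 is double-bonded to C9, which keeps its group and its hydrogen.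

Both members' barriers are counted from the reactant at its lowest located minimum; the barriers are told in electronic energy, in the gas phase; no lower barrier is named where the two lie within 1.0 kcal/mol; one set of geometries, from B3LYP-D3(BJ)/def2-SVP, serves both levels. The barriers at B3LYP/def2-SVP are 28.0 kcal/mol for the trifluoromethoxy member and 28.5 kcal/mol for the 2-pyridyl member; with 0.5 kcal/mol between the two, the barriers are too close to call. At B3LYP-D3(BJ)/def2-SVP the barrier is 27.1 kcal/mol for the trifluoromethoxy member and 28.5 kcal/mol for the 2-pyridyl member; between the two lies a gap of 1.4 kcal/mol, the trifluoromethoxy member being the lower. From B3LYP/def2-SVP to B3LYP-D3(BJ)/def2-SVP the trifluoromethoxy member's barrier moves by -0.9 kcal/mol and the 2-pyridyl member's by 0.0 kcal/mol; the gap, the 2-pyridyl member's barrier less the trifluoromethoxy member's, goes from +0.5 kcal/mol to +1.4 kcal/mol: a move of 0.9 kcal/mol. Among 399 counted pairs that 336 reactions of the class form, a gap moves by 0.2 kcal/mol in the median where a barrier moves by 0.3 kcal/mol (sizes alone), and by 0.8 kcal/mol or less in eight pairs of ten; among the 266 pairs with a called gap at B3LYP/def2-SVP the order is the same at B3LYP-D3(BJ)/def2-SVP for 254, the other way round for none and too close to call for 12; this pair is one of those counted. Turning to a further pair of the class, what the gap is at B3LYP/def2-SVP serves as the estimate at B3LYP-D3(BJ)/def2-SVP, and 0.8 kcal/mol is what eight of ten keep within; the barriers themselves move somewhat further: 0.3 kcal/mol in the median against 0.2 kcal/mol, less than twice as far; these numbers are on the change of level alone, not on how true either level is. This pair's gap moves by 0.9 kcal/mol, beyond the 0.8 kcal/mol that eight of ten keep; at B3LYP/def2-SVP the two are too close to call; at B3LYP-D3(BJ)/def2-SVP the trifluoromethoxy member has the lower barrier.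

How often such an estimate holds was counted on some computed cases of the class; for further cases it may hold less often.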